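The bond that has to be broken in `CCC[C@H:2]1[CH2:4][C:9](C(F)(F)F)=[N:6]1>>CCC/[CH:2]=[N:6]\[C:9](C(F)(F)F)=[CH2:4]` is C4-C2, the single bond between the ring's methylene carbon and its stereocentre; C4-C9 rises to a double bond, N6-C2 rises to a double bond, C9-N6 drops to a single bond, and no new connection joins two atoms that were apart. The reactant is a neutral four-membered ring of three carbon atoms and one nitrogen atom, and it holds one double bond. C9 is double-bonded to N6, singly bonded to C4, and bears the trifluoromethyl group. C4 is a methylene carbon with two hydrogens, lying between C9 and C2. C2 is the ring's one stereocentre; it bears a hydrogen and a propyl group and is bonded to N6. N6 bears no hydrogen and is bonded only to C9 and C2. The product is an open chain, with N6 as its link between C2 and C9. C2, with its hydrogen and propyl group, is now the carbon end of a carbon-nitrogen double bond and no stereocentre; C4 is now a terminal methylene end on C9. Of this reaction's class 40 reactions are computed by us and summarised on a card (the numbers of one class's reactions, counted together); each is, as drawn, a four-electron ring opening of a 1-azetine; without exception they start from a 1-azetine with a trifluoromethyl group at position 2 and a group at position 4; for each the path counted is the one that forms the new carbon-nitrogen double bond in the (Z) form. A barrier counts from the minimum at the reactant end of the path; all energies are electronic, at ωB97M-V/def2-TZVP//B3LYP-D3(BJ)/def2-SVP in the gas phase. On the card the middle eight tenths of the barriers run from 36.0 kcal/mol to 41.2 kcal/mol, around a median of 39.2 kcal/mol. As an estimate for a member left out, the median of the others has a mean absolute error of 1.6 kcal/mol; for 72% of the members it lies within two kcal/mol. The card's estimate for this reaction, made without it, comes to 39.2 kcal/mol. Calculated, this reaction's barrier is 39.8 kcal/mol. The range of eight in ten of the card's barriers has this one inside it. Estimate and calculation lie 0.6 kcal/mol apart, the estimate too low; on the mean the card errs by 1.6 kcal/mol, so this miss is the smaller. At the saddle point, C4-C2 spans 2.13 Å to 2.16 Å over the card's middle eight tenths, is estimated at 2.15 Å and calculated at 2.14 Å.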